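The reactant `COC(OC)/[CH:8]=[CH:9]/[CH2:7][Si:3](F)(F)F` carries a trifluorosilyl group on the methylene carbon C7 and, on the alkene carbon C8, a dimethoxymethyl group, a carbon with one hydrogen and two methoxy groups. C9, which bears one hydrogen, stands between C7 and C8. The double bond of the reactant joins C8 and C9 and is drawn trans, with the dimethoxymethyl group and C7 on opposite sides. The product is `COC(OC)[C@H:8]([CH:9]=[CH2:7])[Si:3](F)(F)F`. As drawn, from left to right, this step is a 1,3-silyl shift of an allylsilane. Silicon passes from C7 to C8, taking its three fluorines with it: Si3-C8 is the new bond on the product side, and Si3-C7 is gone. In the drawing, C7-C9 rises to a double bond and C9-C8 drops to a single bond. C7, a saturated carbon with two hydrogens in the reactant, is the terminal methylene of a vinyl group in the product. C8 bears four different substituents in the product: one hydrogen, the silicon, the dimethoxymethyl group and the vinyl group. It is drawn as a stereocentre of one configuration, and the reactant has no stereocentre. By reaction energy is meant the difference between the reactant and the product, each at its lowest located minimum; the comparison is of electronic energies in the gas phase; the two levels differ in how the energy is computed, not in the structures: the geometries are those of B3LYP-D3(BJ)/def2-SVP. The reaction energy of this step is 4.2 kcal/mol at B3LYP/def2-SVP, 1.4 kcal/mol at B3LYP-D3(BJ)/def2-SVP, a shift of -2.8 kcal/mol. For this class (227 counted steps), the median shift is -2.0 kcal/mol and eight of ten fall between -2.8 kcal/mol and -0.7 kcal/mol; this step is among those counted and lies at the lower end of that span. Given a further step of the class, the class's rule gives that step's reaction energy at B3LYP-D3(BJ)/def2-SVP as the one at B3LYP/def2-SVP less 2.0 kcal/mol, usually to within 1.3 kcal/mol, that span's farthest reach from its median; the margin is on the shift between the two levels alone, not on how accurate either level is. Applied to this step, the rule turns 4.2 kcal/mol into 2.2 kcal/mol (less 2.0 kcal/mol); the value computed at B3LYP-D3(BJ)/def2-SVP is 1.4 kcal/mol; the two values lie 0.8 kcal/mol apart, inside the margin.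

How often such an estimate holds was counted on some computed cases of the class; for further cases it may hold less often.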